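`c1(S(N[C@@H]2C(N([CH2:1][C:4](=[O:6])[N:5]3[CH2:2]CS[CH2:3]3)CCC2)=O)(=O)=O)ccc2c(c1)ccc(Cl)c2`

C4-N5 is what moves, to answer your question about this molecule: `c1(S(N[C@@H]2C(N([CH2:1][C:4](=[O:6])[N:5]3[CH2:2]CS[CH2:3]3)CCC2)=O)(=O)=O)ccc2c(c1)ccc(Cl)c2`. The step is a turn around the bond from carbon to nitrogen in a tertiary amide. Start by reading the groups on each side of that bond. On one side, C4 carries O6 and C1, and C1 leads to the nitrogen of a lactam ring. That ring holds a sulfonamide on the carbon beside its own carbonyl, and the sulfonamide ends in a chloronaphthalene. On the other side, N5 sits in a thiazolidine ring and is bonded to both C2 and C3. C3 lies between N5 and the ring sulfur, while C2 leads to the remaining ring carbon. OrbMol v2 (a neural network potential) supplied both energies and geometries. The drawing leaves several questions open. Which ring carbon faces O6 at each end of the turn? Where do the ring carbons go on the way over the top? What happens to the turning bond there, and what shape does N5 take? How much energy does the passage cost? Let the geometry answer first. At the start C3 stands on the side of O6, and at the end C2 does. At the start the torsion O6-C4-N5-C2 is about 160°, at the saddle point 58°, at the end about -5°. The torsion angle O6-C4-N5-C3 runs from about 0° through -64° in the transition structure to about 165°. At the saddle point C3 and C2 straddle the carbonyl plane and lean toward O6. Next come the distances and the angles at the ring nitrogen. At the saddle point C4-N5 reads 1.43 Å; it is 1.34 Å at the start and 1.35 Å at the end. The angle sum at N5 goes from 358° at the start to about 335° at the transition state and to 359° at the end. C4-O6 is 1.23 Å at the start, 1.20 Å at the saddle and 1.23 Å at the end. C4-C1 moves from 1.53 Å through 1.52 Å at the saddle to 1.53 Å. Now for the energies. The zero is the starting form, with gas-phase electronic energy, unless noted. The passage costs a barrier of 17.9 kcal/mol in electronic energy. The path was traced from a single starting conformer. Adding the thermal terms gives a barrier of 16.9 kcal/mol in free energy (298 K, one atmosphere, Grimme's treatment of low modes). OrbMol v2 stands in for ωB97M-V with def2-TZVPD. The end lies 1.5 kcal/mol above the start in electronic energy. In free energy at 298 K, the end minus the start is 1.0 kcal/mol. The same saddle point gives 16.4 kcal/mol in electronic energy for the reverse step. Only one of the two ways over the top was followed.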